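`C[C:2](C)=[NH:7].C/[CH:5]=[C:3](/C)N`

Two methyl groups sit on C2 of the imine, and N7, doubly bonded to C2, carries one hydrogen; in the enamine an amino group and a methyl group sit on C3, and a methyl group and one hydrogen sit on C5, the other end of the C3-C5 double bond: `C[C:2](C)=[NH:7].C/[CH:5]=[C:3](/C)N>>C[C:2]1(C)[NH:7][C:3](C)(N)[CH:5]1C`. A class here gathers steps in which the same bonds change; in this step a carbon-carbon bond forms, a carbon-nitrogen bond forms, a carbon-carbon double bond becomes a single bond and a carbon-nitrogen double bond becomes a single bond; its fellow members are steps that start from two molecules, from a public data set, recomputed here. Membership goes by the changing bonds and by which of them share an atom, not by what else the molecules bear; the largest member has 10 non-hydrogen atoms. The imine brings its C2-N7 double bond and the enamine its C3-C5 double bond, and the four atoms of these two bonds are the reacting atoms. Of these four, N7 and C5 each carry one hydrogen, while C2 and C3 carry none. C5-C2 forms between the enamine carbon bearing the hydrogen and the imine carbon. C3-N7 forms between the enamine carbon bearing the amino group and the imine nitrogen. C3-C5 drops to a single bond, and C2-N7 drops to a single bond. At the saddle point the reacting atoms form a ring of four atoms. The product, `C[CH:5]1[C:2](C)(C)[NH:7][C:3]1(C)N`, is an azetidine, a saturated ring closed by the two new bonds. In it, C2 now bears two methyl groups, N7 and C5, and C3 bears a methyl group, an amino group, N7 and C5. Measured from the separated molecules, the two barriers share one level, B3LYP-D3(BJ)/def2-SVP, which also gave geometries and harmonic frequencies; each gas counts as ideal, 1 atm, 298.15 K; in this class two molecules meet at the saddle point. Zero-point energy, thermal enthalpy and entropy all change on the way up; the first two changes, and minus the temperature times the third, make the electronic barrier a free energy of activation. This step's barrier: 48.6 kcal/mol in electronic energy, 63.7 kcal/mol in free energy; the correction is +15.1 kcal/mol. At the saddle point the two partners travel and tumble as one body; the free motion that is lost shows in the entropy term, +15.1 kcal/mol by itself. 82 steps of the class are counted: their median correction is +13.4 kcal/mol, and four of five run from +12.1 kcal/mol to +14.4 kcal/mol; this step's correction lies over that range. With only the electronic barrier of a further step in hand: add 13.4 kcal/mol, keep 1.3 kcal/mol as margin; at least four of five counted steps lay inside. 48.6 kcal/mol plus 13.4 kcal/mol makes 62.0 kcal/mol; computed: 63.7 kcal/mol; the gap, 1.7 kcal/mol, lies outside the margin.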